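The groups on and next to the reacting atoms can be read straight off the drawing of the step: `Br[C:6]#[N+:7][O-:3].C/[N:2]=[CH:9]/CC(F)(F)F>>C[N:2]1[C:6](Br)=[N:7][O:3][C@@H:9]1CC(F)(F)F`. As drawn, from left to right, this step is a 1,3-dipolar cycloaddition of a nitrile oxide to an imine.

In `[O-:3][N+:7]#[C:6]Br` the reacting atoms lie in a chain that runs C6, N7, O3. C6 carries a bromine atom, the one substituent of this molecule, and a triple bond joins it to N7. The formal positive charge stands on N7, and the formal negative charge stands on O3, which is bonded to N7 and to nothing else. In `C/[N:2]=[CH:9]/CC(F)(F)F` a double bond joins N2 to C9. N2 carries a methyl group. C9 carries one hydrogen and a methylene group, and that methylene group carries the trifluoromethyl group, so the three fluorine atoms stand on the carbon next but one to C9. The trifluoromethyl group therefore sits on no reacting atom. Neither molecule contains a ring as drawn.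

Two bonds form in the same step. The new bond C6-N2 joins the carbon end of the nitrile oxide to the nitrogen of the imine, and the new bond O3-C9 joins its oxygen end to the imine carbon. N2-C9 drops to a single bond, and C6-N7, triple in the reactant, is a double bond in the product. The product `C[N:2]1[C:6](Br)=[N:7][O:3][C@@H:9]1CC(F)(F)F` has a new ring of five atoms as drawn, with no formal charges. In it N2 bears its methyl group and three single bonds, C6 bears the bromine atom, and C9 is a stereocentre bearing O3, N2, the hydrogen and the side chain.

Geometries from B3LYP-D3(BJ)/def2-SVP; on them electronic energies in the gas phase, barriers from the separated molecules. From M06-2X/def2-TZVP to ωB97M-V/def2-TZVP this step's barrier goes from 11.7 kcal/mol to 9.1 kcal/mol: by -2.6 kcal/mol. Of its class 66 steps are computed alike: for them that move has a median of -2.7 kcal/mol, and eight of ten lie between -3.3 kcal/mol and -1.7 kcal/mol: this step lies inside that span. For a next step of this class computed alike: add the class's median to the barrier at M06-2X/def2-TZVP and allow for 1.0 kcal/mol: in eight of ten or more of these steps the sum lay that near the barrier at ωB97M-V/def2-TZVP. On this step itself 11.7 kcal/mol with the median added gives 9.0 kcal/mol, 0.1 kcal/mol from the 9.1 kcal/mol at ωB97M-V/def2-TZVP: within that allowance; without the median added the miss is 2.6 kcal/mol; this step is itself among the 66 steps counted.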